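`[Rh+2:1]<-1<-2<-3<-4([O:2]C(C)=[O:4])(<-[cH]5[cH-]4[cH]3[cH]2[cH]15)<-[n:3]1c(cc([nH]c1-n1nc(C)cc1C)=O)-c1[cH:6]ccnc1`

A: The organic partner is a pyrimidinone, held on Rh1 through its ring nitrogen N3: `[Rh+2:1]<-1<-2<-3<-4([O:2]C(C)=[O:4])(<-[cH]5[cH-]4[cH]3[cH]2[cH]15)<-[n:3]1c(cc([nH]c1-n1nc(C)cc1C)=O)-c1[cH:6]ccnc1>>[Rh+2:1]<-1<-2<-3<-45(<-[n:3]6c(-n7nc(C)cc7C)[nH]c(=O)cc6-c6cncc[c:6]65)(<-[O:2]=C([OH:4])C)<-[cH-]5[cH]1[cH]2[cH]4[cH]53`

B: One carbon beside N3 carries a pyridine ring, and the other carries a pyrazole ring with its methyl groups. At the start Rh1 bears cyclopentadienyl and acetate.

A: C6 sits on the pyridine ring and holds H6, and O4 is the free arm of the acetate. At the start C6 touches Rh1, although the drawing gives no bond.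

B: What kind of step starts from this form?

A: The step is a metalation of an aromatic carbon by rhodium, with the proton passed to a bound carboxylate.

B: In the drawing Rh1-C6 and H6-O4 form while C6-H6 breaks. The atoms Rh1, O2, the acetate carbon, O4, H6 and C6 make up a six-membered ring in that passage.

A: What do the numbers rest on?

B: Both geometries and energies come from a neural network potential, OrbMol v2.

A: The system is a cation with one charge, taken without a counterion. The start is the form with one arm of the carboxylate free, and the cost of getting there from the chelate is left out.

B: A forecaster saw the structures, the kind of step and a remark on the starting form, and no number. It judged the rhodium quite electrophilic, as a cationic half-sandwich centre whose bare cyclopentadienyl ring was a weaker donor than a permethylated one. It reasoned that opening the chelate and bringing up the arene were already paid for, which left a concerted proton transfer with little reorganisation, and that the withdrawing pyridine ring made H6 relatively acidic. The strain of the five-membered metallacycle and the twist needed to bring the rings into a common plane, it thought, kept a modest barrier from being negligible. It took the strong bond from rhodium to the aryl carbon as roughly compensating for the lost acetate bond, with neutral acid holding on through O2 more weakly than the anion, and it called the step slightly downhill. At the transition state it placed the bond from Rh1 to C6 as almost formed and H6 about midway between C6 and O4.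

A: OrbMol v2 imitates ωB97M-V/def2-TZVPD; a small network trained at that level on similar steps corrected its electronic energies.

B: Zero-point energy is not part of the electronic energies, while a hydrogen moves in this step.

A: The measure is gas-phase electronic energy, from the starting form.

B: The step costs a barrier of 9.5 kcal/mol.

A: The barrier belongs to one initial conformer.

B: On the barrier the forecaster gave 9.0 kcal/mol, which is 0.5 kcal/mol too low.

A: What about the end form, with acetic acid on Rh1 through O2 and O4 carrying the former H6?

B: The end lies 18.5 kcal/mol below the start. It faces an activation barrier of 28.0 kcal/mol for the way back.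

A: For end minus start the forecast stood at -3.0 kcal/mol, 15.5 kcal/mol too high.

B: How far does the metal reach towards the carbon?

A: At the transition state Rh1-C6 stands at 2.24 Å; it is 2.64 Å in the first minimum and 2.01 Å in the second minimum. On Rh1-C6 at the saddle the forecaster said 2.16 Å, which is 0.08 Å too short.

B: And the hydrogen on its carbon?

A: In the first minimum C6-H6 is 1.08 Å, at the transition state 1.26 Å. The guess for C6-H6 at the saddle point, 1.36 Å, ended up 0.10 Å too long.

B: Where does it arrive?

A: At the saddle point H6-O4 is 1.41 Å, in the second minimum 0.98 Å. At the saddle point the angle C6-H6-O4 comes to 165°.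

B: What happens to the acetate oxygen on the metal?

A: Rh1-O2 moves from 2.02 Å through 2.05 Å at the transition state to 2.14 Å.

B: And the angles at Rh1, where a five-membered ring now runs through N3, the linking carbons and C6?

A: The angle N3-Rh1-C6 is 76° in the transition state and 79° in the second minimum. The angle O2-Rh1-C6 is 97° in the transition structure.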